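A: Here is the step: `[Rh+2:1]<-1<-2<-3<-4([O:6]C(=[O:3])C(C)(C)C)(<-[c]5(C)[c]4([c]1([c-]3(C)[c]52C)C)C)<-[n:5]1c2nc(C)ccc2ccc1-c1[cH:4]c(C)ccc1>>[Rh+2:1]<-1<-2<-3<-4<-5(<-[O:6]=C(C(C)(C)C)[OH:3])(<-[c]6(C)[c]1(C)[c]4(C)[c-]2([c]63C)C)[c:4]1c(-c2[n:5]5c3nc(ccc3cc2)C)cccc1C`

B: Start at the methyl on the aryl ring. The carbon carrying it is bonded to C4, which holds H4, and the next ring carbon links the aryl to the naphthyridine at the carbon beside N5. N5 sits on Rh1, while the other ring nitrogen of the naphthyridine, with a methyl beside it, points into the pocket.

A: What else sits on the metal?

B: The ligands on Rh1 at the start include pentamethylcyclopentadienyl and pivalate. The pivalate holds Rh1 through O6, and its carbonyl oxygen O3 stays free.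

A: What kind of step is this?

B: The step is a carbon-hydrogen cleavage at rhodium in which a bound carboxylate takes the hydrogen.

A: Where do the numbers come from?

B: The origin of both geometries and energies is OrbMol v2, which is a neural network potential.

A: And the atoms that change?

B: In the drawing Rh1-C4 and H4-O3 form while C4-H4 breaks. At the start C4 touches Rh1, though no bond is drawn. The whole is a cation with one charge, treated without a counterion. Opening the carboxylate chelate comes before this step and is not in the barrier.

A: What did the forecaster make of all this?

B: The forecaster saw the drawing, the type of step and a note on the start, and no number. It reasoned that an electron-poor cationic metal already in contact with the arene had paid much of the cost of approach, which pointed to a modest barrier. It pictured a concerted transfer in which the metal polarised C4-H4 while the free carbonyl oxygen O3, on an electron-rich pivalate, pulled H4 away. It counted the methyl beside C4 as the main penalty, pressing against the ring of methyl-bearing carbons as the aryl turned towards the metal, and it nudged its barrier up for that. For the product it weighed a strong metal-aryl bond and the acid held through O6 against the lost metal-carboxylate ion pairing and methyl strain, and it settled on a slightly uphill step. It placed the saddle fairly late in metal-carbon contact, with C4-H4 well stretched.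

A: What did the calculation find at the carbon?

B: In the reactant form Rh1-C4 is 2.58 Å, at the transition state 2.21 Å, in the product form 2.05 Å. For Rh1-C4 at the transition state the guess, 2.21 Å, equals what was computed. C4-H4 runs from 1.09 Å in the reactant form to 1.34 Å at the saddle. On C4-H4 at the transition state the forecaster offered 1.35 Å, which is 0.01 Å too long.

A: And the hydrogen on its way to O3?

B: At the transition state H4-O3 is 1.30 Å, in the product form 0.98 Å. At the transition state the angle C4-H4-O3 comes to 167°.

A: How do the other atoms on the metal sit?

B: Rh1-N5 moves from 2.13 Å in the reactant form to 2.11 Å in the transition structure and to 2.09 Å in the product form. Rh1-O6 passes from 2.05 Å in the reactant form to 2.10 Å at the transition state and to 2.16 Å in the product form. The angle O6-Rh1-C4 is 99° at the saddle. The angle N5-Rh1-C4 passes from 76° at the saddle to 78° in the product form.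

A: How were the energies obtained?

B: OrbMol v2 approximates ωB97M-V/def2-TZVPD; a small network trained at this level on like steps corrected its electronic energies.

A: Then give me the profile.

B: The zero is the starting form, with gas-phase electronic energy.

A: What is the figure for the forward step?

B: The computation shows an 8.2 kcal/mol barrier. One initial conformer stands behind the barrier.

A: And the forecast on it?

B: For the barrier the guess stood at 13.0 kcal/mol, 4.8 kcal/mol too high.

A: Where does the step end?

B: Counted from the start, the final form is 6.1 kcal/mol lower. On the end minus the start the forecaster offered 4.0 kcal/mol, which is 10.1 kcal/mol too high. The profile also holds a return barrier of 14.3 kcal/mol. Zero-point energy is left out of the electronic energies, and a hydrogen moves in this step.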